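Which bonds, by their atom labels, have to be made and which broken in `[CH:9]#[N+:3][CH2-:4].c1cc(C[C:5]#[CH:7])co1>>c1cc(C[C:5]2=[CH:7][CH:9]=[N:3][CH2:4]2)co1`?

The step drawn here, read from left to right, is a 1,3-dipolar cycloaddition of a nitrile ylide to an alkyne.

C9-C7 and C4-C5 are the two bonds that form, and the drawing marks none as broken. C7-C5, a triple bond in the alkyne, stands as a double bond in the product. The triple bond from nitrogen to C9 in the ylide stands as a double bond there too.

What sits at the four carbons that react? In the ylide, C9 carries one hydrogen and C4 carries two, and each has N3 as its only heavy neighbour. N3 bears the formal positive charge and C4 the formal negative one. In the alkyne, C7 is the terminal carbon, with one hydrogen. C5 carries a methylene group, which links it to a furan ring.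

What ring results? C5, C7, C9, N3 and C4 make up a five-membered ring in the product, which carries no formal charge.

One level serves throughout, B3LYP-D3(BJ)/def2-SVP, and the energies are electronic; the zero of every barrier is the separated molecules; no structure was relaxed in a solvent model: each such model acts on the gas-phase geometries as they are.

For this step a barrier of 7.5 kcal/mol in the gas phase stands beside one of 9.5 kcal/mol in a conductor-like polarizable continuum model of acetonitrile; the shift with the change of medium is +2.0 kcal/mol.

Looking at all 305 counted steps of this class, eight of ten shifts lie from +1.1 kcal/mol to +2.6 kcal/mol, around a median of +1.8 kcal/mol; this step, itself counted, lies within that span.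

As for a further step of this class, its barrier in the gas phase plus 1.8 kcal/mol stands for the one in the conductor-like model of acetonitrile, plus or minus 0.8 kcal/mol, the farthest that the span runs from its median; the margin tells how well the one medium's barrier can stand in for the other's, nothing on the continuum model's accuracy.

Worked through for this step, 7.5 kcal/mol plus 1.8 kcal/mol equals 9.3 kcal/mol; the barrier computed in the conductor-like model of acetonitrile is 9.5 kcal/mol; the gap, 0.2 kcal/mol, lies inside the margin; the barrier in the gas phase, left as it is, lies 2.0 kcal/mol from the value computed in the conductor-like model of acetonitrile.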